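How high is the barrier of this step, and from where do we count it?

Look first at what sits around the reacting atoms in `O=[C:1]1[CH2:3][C@:6](c2ccccc2Cl)(C(F)(F)F)[O:5]1>>O=[C:1]=[O:5].FC(F)(F)[C:6](c1ccccc1Cl)=[CH2:3]`. C6 carries an ortho-chlorophenyl ring and a trifluoromethyl group, and it is joined to the methylene C3 and to the ring oxygen O5. C1 is the carbonyl carbon, joined to C3 and to O5. The reactant is a four-membered ring. The step drawn here, read from left to right, is a loss of carbon dioxide from a beta-lactone ([2+2] cycloreversion to an alkene). On the way, C3-C1 breaks, C6-O5 breaks, C3-C6 rises to a double bond and O5-C1 rises to a double bond.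

Now take the structures alone. The forecaster pictured a twisted saddle point with positive charge building on C6. It reasoned that the aryl ring should stabilise that charge and that the trifluoromethyl group should oppose it. The forecaster expected a barrier below that of an unsubstituted beta-lactone, raised back somewhat by the trifluoromethyl group. It also expected the step to run clearly downhill, since opening the small ring and forming carbon dioxide should outweigh the bonds lost.

Before any energy, we have to agree on what we count. Here, energies are given in electronic energy at ωB97M-V/def2-TZVP//B3LYP-D3(BJ)/def2-SVP in the gas phase, unless something else is named, and a barrier is counted from the reactant at its lowest located minimum. The calculation then gives a barrier of 49.4 kcal/mol in electronic energy above the reactant at its lowest located minimum at ωB97M-V/def2-TZVP//B3LYP-D3(BJ)/def2-SVP in the gas phase. The blind forecast of 33.0 kcal/mol for the barrier in electronic energy above the reactant at its lowest located minimum at ωB97M-V/def2-TZVP//B3LYP-D3(BJ)/def2-SVP in the gas phase came out 16.4 kcal/mol too low.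

Your second question was the starting point of the count. The path through the saddle point has a minimum of its own at the reactant end. Counted from there, the same saddle point has a barrier of 44.8 kcal/mol in electronic energy above the minimum at the reactant end of the path at ωB97M-V/def2-TZVP//B3LYP-D3(BJ)/def2-SVP in the gas phase.

Next, hold the geometries still and change only the method. With the saddle point and the minima on both sides kept as optimised at B3LYP-D3(BJ)/def2-SVP, the barrier in electronic energy above the reactant at its lowest located minimum in the gas phase comes to 41.3 kcal/mol at B3LYP-D3(BJ)/def2-SVP, 49.5 kcal/mol at M06-2X/def2-TZVP, 44.5 kcal/mol at PBE0-D3(BJ)/def2-TZVP, 48.4 kcal/mol at ωB97X-D/6-311+G(d,p) and 49.4 kcal/mol at ωB97M-V/def2-TZVP. Taken one by one, going from B3LYP-D3(BJ)/def2-SVP to M06-2X/def2-TZVP//B3LYP-D3(BJ)/def2-SVP, in electronic energy in the gas phase, raises the barrier, counted from the reactant at its lowest located minimum, by 8.2 kcal/mol. Next, going from B3LYP-D3(BJ)/def2-SVP to PBE0-D3(BJ)/def2-TZVP//B3LYP-D3(BJ)/def2-SVP, in electronic energy in the gas phase, raises the barrier, counted from the reactant at its lowest located minimum, by 3.2 kcal/mol. And going from B3LYP-D3(BJ)/def2-SVP to ωB97X-D/6-311+G(d,p)//B3LYP-D3(BJ)/def2-SVP, in electronic energy in the gas phase, raises the barrier, counted from the reactant at its lowest located minimum, by 7.1 kcal/mol.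

Continuum models of the surroundings come last. Going from the gas phase to a conductor-like polarizable continuum model of acetonitrile at B3LYP-D3(BJ)/def2-SVP, in electronic energy, lowers the barrier, counted from the reactant at its lowest located minimum, by 3.9 kcal/mol, and going from the gas phase to the SMD (solvation model based on density) continuum model of acetonitrile at B3LYP-D3(BJ)/def2-SVP, in electronic energy, lowers the barrier, counted from the reactant at its lowest located minimum, by 3.4 kcal/mol. Going from the gas phase to a conductor-like polarizable continuum model of toluene at B3LYP-D3(BJ)/def2-SVP, in electronic energy, lowers the barrier, counted from the reactant at its lowest located minimum, by 1.9 kcal/mol, and going from the gas phase to the SMD (solvation model based on density) continuum model of toluene at B3LYP-D3(BJ)/def2-SVP, in electronic energy, lowers the barrier, counted from the reactant at its lowest located minimum, by 1.7 kcal/mol.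

That leaves the question of where the step leads. The step has a -15.9 kcal/mol reaction energy in electronic energy between the minima at the two ends of the path at ωB97M-V/def2-TZVP//B3LYP-D3(BJ)/def2-SVP in the gas phase. The path also has a -19.1 kcal/mol reaction energy in electronic energy between the minima at the two ends of the path at B3LYP-D3(BJ)/def2-SVP in the gas phase. The two sides have a -8.5 kcal/mol reaction energy in electronic energy between the separate, relaxed molecules of the two sides at ωB97M-V/def2-TZVP//B3LYP-D3(BJ)/def2-SVP in the gas phase. The blind forecast of -19.0 kcal/mol for the reaction energy in electronic energy between the separate, relaxed molecules of the two sides at ωB97M-V/def2-TZVP//B3LYP-D3(BJ)/def2-SVP in the gas phase came out 10.5 kcal/mol too low.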